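Let us begin with the frontier orbital energies of two molecules, and here is the reaction you have in front of you: `C[CH:7]=[N+:3]=[N-:1].CC1(C)CC(C)(C)[C:5]1=[S:2]>>CC1(C)CC(C)(C)[C:5]12[N:1]=[N:3][C@@H:7](C)[S:2]2`. As drawn, from left to right, this step is a 1,3-dipolar cycloaddition of a diazo compound to a thiocarbonyl group. To keep the names straight, partner A is `C[CH:7]=[N+:3]=[N-:1]`, which bears N1, N3 and C7, and partner B is `CC1(C)CC(C)(C)[C:5]1=[S:2]`, which bears S2 and C5.

What do the orbitals of each partner look like? Partner A has the HOMO of partner A at -5.7 eV at B3LYP-D3(BJ)/def2-SVP and the LUMO of partner A at -1.2 eV at B3LYP-D3(BJ)/def2-SVP. Partner B has the HOMO of partner B at -5.8 eV at B3LYP-D3(BJ)/def2-SVP and the LUMO of partner B at -1.9 eV at B3LYP-D3(BJ)/def2-SVP. Which pairing of filled and empty orbitals lies closer? The gap from the HOMO of partner A to the LUMO of partner B at B3LYP-D3(BJ)/def2-SVP, 3.8 eV, is smaller than the gap from the HOMO of partner B to the LUMO of partner A at B3LYP-D3(BJ)/def2-SVP, 4.6 eV.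

Now read the structures. Two bonds form, C7-S2 and N1-C5, so a five-membered ring closes onto C5. The double bond S2-C5 drops to a single bond, and C7-N3 drops to a single bond as well. What stands next to the reacting atoms? C7 carries a methyl group and a hydrogen. C5 is part of a four-membered ring, between two carbons that each carry two methyl groups. So what do you need to ask? How far apart are the reacting atoms at the saddle point, and does one new bond come further than the other?

The saddle point, with a single imaginary frequency of 300i cm-1, shows lengths of 2.46 Å for C7-S2 and 2.31 Å for N1-C5 at the transition state. Compare the product, with C7-S2 measuring 1.84 Å at the product end of the path and N1-C5 measuring 1.46 Å. For the next questions, by bond order is meant the Wiberg bond order in the IAO basis, by charge the IAO charge, at B3LYP-D3(BJ)/def2-SVP. The saddle point has a C7-S2 bond order of 0.32 at the transition state and an N1-C5 bond order of 0.30. How far is that along the way? C7-S2 has made 32% of its change in bond order, and N1-C5 has made 29% of its change in bond order. C7-S2 and N1-C5 are about equally far along at the transition state. This is an early transition state, and along the path the bonds change in one stage. The bonds already in place stand at an S2-C5 bond order of 1.55 at the transition state and an N3-N1 bond order of 2.25.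

Which partner gives electrons? On partner A, the path starts with a charge of -0.22 e on C7 at the reactant end of the path, and the saddle point has a charge of -0.10 e on C7 at the transition state. On partner B, the path starts with a charge of -0.04 e on C5 at the reactant end of the path, and the saddle point has a charge of -0.11 e on C5 at the transition state.

Now the energies. Barriers are counted from the complex of the two partners; unless something else is named they are given in enthalpy, in the gas phase, at ωB97M-V/def2-TZVP//B3LYP-D3(BJ)/def2-SVP. How high is the climb? The calculation gives a barrier of 9.1 kcal/mol in enthalpy above the complex of the two partners at ωB97M-V/def2-TZVP//B3LYP-D3(BJ)/def2-SVP in the gas phase. What does it cost to bend each partner into shape? The electronic distortion energy of partner A at B3LYP-D3(BJ)/def2-SVP in the gas phase, 13.2 kcal/mol, is larger than that of partner B, 8.2 kcal/mol. Against that stands an electronic interaction energy of -19.3 kcal/mol between the two distorted partners at the transition state at B3LYP-D3(BJ)/def2-SVP in the gas phase. The 13.2 kcal/mol of electronic energy to distort partner A, the 8.2 kcal/mol of electronic energy to distort partner B and the electronic interaction energy of -19.3 kcal/mol between them add up to the barrier of 2.1 kcal/mol in electronic energy above the separated molecules at B3LYP-D3(BJ)/def2-SVP in the gas phase. And where does the step end? The path closes with a -31.3 kcal/mol reaction energy in enthalpy between the minima at the two ends of the path at ωB97M-V/def2-TZVP//B3LYP-D3(BJ)/def2-SVP in the gas phase.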